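Start with what sits at the reacting atoms in the reaction as drawn: `[CH:5]#[N+:6][NH-:3].C1CC1[C:4]#[CH:8]>>C1CC1[c:4]1[nH:3][n:6][cH:5][cH:8]1`. The step drawn here, read from left to right, is a 1,3-dipolar cycloaddition of a nitrile imine to an alkyne. On the left you have `[CH:5]#[N+:6][NH-:3]`, a chain of three heavy atoms. What does each atom of that chain carry? C5, the carbon end, bears one hydrogen and is joined to N6 by a triple bond. N6, in the middle, bears no hydrogen and carries the formal positive charge. N3, at the other end, bears one hydrogen and carries the formal negative charge. Your second molecule is `C1CC1[C:4]#[CH:8]`, a terminal alkyne. C8 bears one hydrogen, and C4 bears a cyclopropyl group, a three-membered carbon ring. Which atoms have to meet? Read the labels in the product, `C1CC1[c:4]1[nH:3][n:6][cH:5][cH:8]1`, and you find C5 joined to C8 and N3 joined to C4. So two bonds form: C5-C8 links the two carbons that each bear a hydrogen, and N3-C4 links the nitrogen that bears a hydrogen to the carbon that bears the cyclopropyl group. And the two triple bonds? C5-N6 and C4-C8 are both drawn triple in the reactants, and in the product each is a bond of the new ring. At the saddle point, N3, N6, C5, C8 and C4 form a ring of five atoms. The product is a pyrazole, a new five-membered ring with the cyclopropyl group on C4, right beside N3 and its hydrogen, and the formal charges of N3 and N6 are gone. On geometries from B3LYP-D3(BJ)/def2-SVP throughout: electronic energies in the gas phase, with barriers from the separated molecules. Between B3LYP/def2-SVP and B3LYP-D3(BJ)/def2-SVP this step's barrier moves by -4.5 kcal/mol: from 11.4 kcal/mol to 6.9 kcal/mol. Its class, 103 steps computed alike, has a median of -5.8 kcal/mol for that change, with eight of ten from -7.5 kcal/mol to -4.8 kcal/mol: this step lies over the upper end of that span. A next step of this class computed alike: its barrier at B3LYP/def2-SVP plus the class's median, give or take 1.7 kcal/mol, is what to expect at B3LYP-D3(BJ)/def2-SVP: it held in eight of ten or more of these steps. This step's own sum, 5.6 kcal/mol, misses its barrier at B3LYP-D3(BJ)/def2-SVP by 1.3 kcal/mol: within the allowance.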